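Start with what the forecaster had on the desk. It could see the drawn structures, the bonds that change, the level, the medium and the question asked. It could see no number from the calculation, and for the next few minutes neither can you.

Here is the step as drawn: `CC[N:2]=[N+:4]=[N-:5].COC[C:1]#[CH:6]>>CC[n:2]1[n:4][n:5][cH:6][c:1]1COC`.

The step drawn here, read from left to right, is a 1,3-dipolar cycloaddition of an azide to an alkyne.

Partner A is `CC[N:2]=[N+:4]=[N-:5]`, which bears N2, N4 and N5, and partner B is `[CH:6]#[C:1]COC`, which bears C1 and C6.

Read the drawing with me. N2 carries the ethyl group, N4 stands in the middle of the nitrogen chain, and N5 is its bare end. C1 carries the methoxymethyl group, and C6 is the terminal carbon with its hydrogen. Two new bonds form, N2-C1 and N5-C6, and the product is a ring of five atoms.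

How high should the climb be? The forecaster reasoned that the drawing would set the ethyl group on N2 beside the methoxymethyl group on C1. That should make this path more strenuous than the other way round. The forecaster judged that the ether-bearing carbon would withdraw electrons only mildly, by induction. It expected the azide to behave as an ordinary alkyl azide, with the orbital interactions of an unactivated pair. Counting from a complex of the partners should add a little more to that barrier.

And the lengths of the new bonds? The forecaster mistook the unsubstituted end N5 for the more nucleophilic one, which in an azide is the substituted nitrogen, here N2. On that premise N5 should come closer to the terminal carbon C6, while N2 should stay farther from C1, the carbon with the substituent.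

What should the saddle point look like? The forecaster pictured both distances still well above their final ring values. The partners should already be strongly bent toward each other. From this the forecaster concluded that the transition state would sit roughly midway along the path.

Now the calculation. What follows is electronic energy at ωB97M-V/def2-TZVP on geometries from B3LYP-D3(BJ)/def2-SVP in the gas phase, with each barrier counted from the complex of the two partners, wherever nothing else is named.

Begin with the frontier orbitals, where the gap from the HOMO of partner A to the LUMO of partner B at B3LYP-D3(BJ)/def2-SVP, 7.5 eV, is larger than the gap from the HOMO of partner B to the LUMO of partner A at B3LYP-D3(BJ)/def2-SVP, 6.7 eV.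

What does bending the partners cost? The electronic distortion energy of partner A at B3LYP-D3(BJ)/def2-SVP in the gas phase, 17.9 kcal/mol, is larger than that of partner B, 7.8 kcal/mol. And what comes back once they interact? Against that cost stands an electronic interaction energy of -15.5 kcal/mol between the two distorted partners at the transition state at B3LYP-D3(BJ)/def2-SVP in the gas phase.

And how high is the climb from the complex?

One set of structures, the saddle point and the minima on both sides as optimised at B3LYP-D3(BJ)/def2-SVP, gives a barrier in electronic energy above the complex of the two partners in the gas phase of 17.7 kcal/mol at B3LYP-D3(BJ)/def2-SVP, 18.2 kcal/mol at B3LYP/6-31G(d), 16.8 kcal/mol at B3LYP-D3(BJ)/6-31G(d), 22.4 kcal/mol at ωB97X-D/6-311+G(d,p) and 22.0 kcal/mol at ωB97M-V/def2-TZVP. The blind forecast of 22.0 kcal/mol for the barrier in electronic energy above the complex of the two partners at ωB97M-V/def2-TZVP//B3LYP-D3(BJ)/def2-SVP in the gas phase was exactly right, which counts as a hit.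

Look next at the far end of the path: the step comes with a reaction energy that comes to -72.6 kcal/mol between the minima at the two ends of the path, in electronic energy at ωB97M-V/def2-TZVP//B3LYP-D3(BJ)/def2-SVP in the gas phase.

On to the saddle point, and to the bond at the terminal carbon. The optimised structure has an N5-C6 distance of 2.15 Å at the transition state, set beside an N5-C6 distance of 1.36 Å at the product end of the path. The blind forecast of 2.15 Å for N5-C6 at the transition state was exactly right, which counts as a hit.

At the carbon with the substituent stands an N2-C1 distance of 2.21 Å, with an N2-C1 distance of 1.36 Å at the product end of the path for the finished ring. The blind forecast of 2.35 Å for N2-C1 at the transition state was 0.14 Å too long, which counts as a hit.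

That leaves the look of the saddle point, so turn to the electrons. The charges are IAO charges and the bond orders are of Wiberg's kind, in the IAO basis, at B3LYP-D3(BJ)/def2-SVP. The new bonds stand at N2-C1 with a bond order of 0.26 at the transition state and N5-C6 with a bond order of 0.31. The bonds that the partners bring along stand at N2-N4 with a bond order of 1.48, N4-N5 with a bond order of 2.09 and C1-C6 with a bond order of 2.54.

How far along is that? The two forming bonds have made 22% of their change in bond order on average. The path runs in one stage. The blind forecast that the transition state would be central does not hold: this is an early transition state.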